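We begin at the reactant end of the path, with every bond as the left side of this reaction draws it: `Fc1ccccc1[CH2:9][C:3][Cl:4]>>Fc1ccccc1/[CH:9]=[CH:3]\[Cl:4]`. Let us read the left side slowly. C9 carries the benzene ring, H9 and one further hydrogen, and it is joined to C3. The ring has six carbons, and fluorine stands on the ring carbon next to the one that bears C9. C3 has two neighbours only, C9 and Cl4, and it is the carbene carbon. The step drawn here, read from left to right, is a 1,2-shift of hydrogen in a singlet carbene.

Now the right side. The former H9 stands on C3, C9 keeps the ring and one hydrogen, and Cl4 stays on C3. C9 and C3 are drawn with a double bond between them. So the drawing asks for these changes: H9-C3 forms, H9-C9 breaks, and C9-C3 rises to a double bond. The ring is drawn alike on both sides, and so is the single line of C3-Cl4.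

Two conventions go on the board now. The level is B3LYP-D3(BJ)/def2-SVP in the gas phase and the energies are given in electronic energy, unless something else is named; a barrier is counted from the minimum at the reactant end of the path. For the bonds, the bond orders are of Wiberg's kind, in the IAO basis.

We look at H9 and at the two carbons C3 and C9. 8% into the stretch of the path in which the bonds change, the electronic energy at B3LYP-D3(BJ)/def2-SVP in the gas phase stands at 2.9 kcal/mol above the minimum at the reactant end of the path; H9-C3 is 1.77 Å long (bond order 0.11), H9-C9 is 1.14 Å long (0.79).

Where does the transition state lie in the stretch of the path that we are following? The transition state comes at 50% of the stretch of the path in which the bonds change. How high is the climb to it? The climb comes out as a barrier of 11.2 kcal/mol in electronic energy above the minimum at the reactant end of the path at B3LYP-D3(BJ)/def2-SVP in the gas phase. Beside it stands a barrier of 11.2 kcal/mol in electronic energy above the minimum at the reactant end of the path at ωB97M-V/def2-TZVP//B3LYP-D3(BJ)/def2-SVP in the gas phase.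

How far has the exchange of H9 between C9 and C3 come at the transition state, counted in bond order? The two forming and breaking bonds have made 45% of their change in bond order at the transition state, on average: by that measure (under 40% early, over 60% late) it is central; where it lies on the way, in per cent of the stretch, is another measure. The path has a single stage.

Now we go on along the path and return to H9-C3 and H9-C9. 94% into the stretch of the path in which the bonds change, the electronic energy at B3LYP-D3(BJ)/def2-SVP in the gas phase stands at 15.0 kcal/mol below the minimum at the reactant end of the path; H9-C3 is 1.14 Å long (bond order 0.87), H9-C9 is 1.72 Å long (0.06).

We note that the point at 94% of that stretch is not the path's end: its energy stands 45.8 kcal/mol above the minimum at the product end of the path. The calculation gives a -60.8 kcal/mol reaction energy in electronic energy between the minima at the two ends of the path at B3LYP-D3(BJ)/def2-SVP in the gas phase.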